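`c1(c(c(cc(-c2c(ssc2=O)-c2[c:6]c(OC[CH:2]=[CH2:3])c(cc2)OC)c1)OC)OC)OC`

A: The bond to make is C2-C6, in the reaction as drawn: `c1(c(c(cc(-c2c(ssc2=O)-c2[c:6]c(OC[CH:2]=[CH2:3])c(cc2)OC)c1)OC)OC)OC>>c1(ccc(-c2ssc(=O)c2-c2cc(OC)c(OC)c(OC)c2)[c:6]2c1OC[C@H:2]2[CH2:3])OC`. No bond breaks as drawn, and C3-C2 turns into a single bond.

B: Where does the unpaired electron sit on the left?

A: On C6, a ring carbon of the aryl group with no hydrogen drawn on it. One neighbour of C6 bears the oxygen of the allyl group, and the other bears the ring with the two sulfur atoms.

B: Which alkene carbon does C6 reach?

A: C2, the inner one. C3 stays outside the new ring as a methylene end, and on the right it carries the unpaired electron. The step is an attack of an aryl radical on an allyl group that closes a five-membered ring.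

B: How far apart are C2 and C6 at the saddle point, and how far has C3-C2 stretched?

A: The optimised structure has C2-C6 at 2.33 Å in the transition state and C3-C2 at 1.34 Å at the saddle.

B: And on either side of that structure?

A: The computation shows a C3-C2 distance of 1.32 Å at the reactant end. The product has C3-C2 of length 1.49 Å at the path's product end and C2-C6 at 1.52 Å at the path's product end.

B: How large is the barrier, and what is the energy of the whole step?

A: For both, the measure is gas-phase electronic energy, from the starting minimum. Structures and energies were taken from OrbMol v2 (a neural network potential). The climb comes out as a 3.1 kcal/mol barrier. For the whole step there is a reaction energy of -33.6 kcal/mol between the path's two minima. The barrier belongs to a single starting conformer. The potential imitates ωB97M-V with def2-TZVPD.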